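`CN(C)C(=O)[C@@:6](C)([CH3:7])[O:9][CH:4]=[O:5]`

C6 carries the dimethylamide group, a methyl group, the methyl carbon C7 and the ester oxygen O9. O9 is joined to the formyl carbon C4, which bears the carbonyl oxygen O5, and H7 is one of the hydrogens on C7. The step as drawn is `CN(C)C(=O)[C@@:6](C)([CH3:7])[O:9][CH:4]=[O:5]>>CN(C)C(=O)[C:6](C)=[CH2:7].[O:9]=[CH:4][OH:5]`. The step drawn here, read from left to right, is an ester pyrolysis (syn elimination of an acid from a carboxylic or carbonic ester). Read from the two sides, H7-C7 breaks, H7-O5 forms and C6-O9 breaks; C7-C6 rises to a double bond, O9-C4 rises to a double bond and C4-O5 drops to a single bond. The reacting atoms of the transition state form a ring of six atoms.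

The forecaster reasoned that the alkyl groups on tertiary C6 would stabilise positive charge as C6-O9 stretches. The amide carbonyl should oppose that cation build-up at C6, but the forecaster thought that conjugation with the product alkene would lower the late, alkene-like part of the transition state. On balance the barrier should lie somewhat below that of a simple primary ester. For the reaction energy the forecaster reasoned that the new pi bond would be worth less than the sigma bond lost. The step should therefore be uphill in electronic energy. Conjugation of the new alkene with the amide should reduce that penalty.

What follows is electronic energy at ωB97M-V/def2-TZVP on geometries from B3LYP-D3(BJ)/def2-SVP in the gas phase wherever nothing else is named, with each barrier counted from the reactant at its lowest located minimum. The saddle point stands at a barrier of 46.3 kcal/mol in electronic energy above the reactant at its lowest located minimum at ωB97M-V/def2-TZVP//B3LYP-D3(BJ)/def2-SVP in the gas phase. The blind forecast of 42.0 kcal/mol for the barrier in electronic energy above the reactant at its lowest located minimum at ωB97M-V/def2-TZVP//B3LYP-D3(BJ)/def2-SVP in the gas phase was 4.3 kcal/mol too low.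

The question now is how this barrier reads in other kinds of energy. With zero-point energy included, the calculation gives a barrier of 42.1 kcal/mol in electronic energy with zero-point energy above the reactant at its lowest located minimum at ωB97M-V/def2-TZVP//B3LYP-D3(BJ)/def2-SVP in the gas phase. The enthalpy of activation is the enthalpy of the saddle point minus that of the reactant, which puts thermal and pressure-volume terms beside the zero-point energy. That kind of energy comes to a barrier of 42.1 kcal/mol in enthalpy above the reactant at its lowest located minimum at ωB97M-V/def2-TZVP//B3LYP-D3(BJ)/def2-SVP in the gas phase. Next stands a barrier of 41.7 kcal/mol in free energy (harmonic, 1 atm) above the reactant at its lowest located minimum at ωB97M-V/def2-TZVP//B3LYP-D3(BJ)/def2-SVP in the gas phase. Changing the standard state gives a barrier of 41.7 kcal/mol in free energy (harmonic, 1 M) above the reactant at its lowest located minimum at ωB97M-V/def2-TZVP//B3LYP-D3(BJ)/def2-SVP in the gas phase. For the low modes the calculation has a barrier of 41.9 kcal/mol in free energy (low modes after Grimme, 1 atm) above the reactant at its lowest located minimum at ωB97M-V/def2-TZVP//B3LYP-D3(BJ)/def2-SVP in the gas phase. The same treatment with the other standard state yields a barrier of 41.9 kcal/mol in free energy (low modes after Grimme, 1 M) above the reactant at its lowest located minimum at ωB97M-V/def2-TZVP//B3LYP-D3(BJ)/def2-SVP in the gas phase. Going from electronic energy to free energy (low modes after Grimme, 1 M) at B3LYP-D3(BJ)/def2-SVP in the gas phase lowers the barrier, counted from the reactant at its lowest located minimum, by 4.4 kcal/mol.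

The count can also begin where the path itself begins. From that point the calculation has a barrier of 44.1 kcal/mol in electronic energy above the minimum at the reactant end of the path at ωB97M-V/def2-TZVP//B3LYP-D3(BJ)/def2-SVP in the gas phase.

What remains is where the step leads. The step closes with a 9.4 kcal/mol reaction energy in electronic energy between the minima at the two ends of the path at ωB97M-V/def2-TZVP//B3LYP-D3(BJ)/def2-SVP in the gas phase. A further figure is a 9.2 kcal/mol reaction energy in electronic energy between the minima at the two ends of the path at B3LYP-D3(BJ)/def2-SVP in the gas phase. The two products stand at a 16.8 kcal/mol reaction energy in electronic energy between the separate, relaxed molecules of the two sides at ωB97M-V/def2-TZVP//B3LYP-D3(BJ)/def2-SVP in the gas phase. The blind forecast of 10.0 kcal/mol for the reaction energy in electronic energy between the separate, relaxed molecules of the two sides at ωB97M-V/def2-TZVP//B3LYP-D3(BJ)/def2-SVP in the gas phase was 6.8 kcal/mol too low.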